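What molecules stand on the two sides of this step, and which bonds between labelled atoms are new and which are gone? Read from the left side of `CCOC(=O)[C@@H:3](C(C)C)[C:8](=O)[N:1]=[N+:4]=[N-:6]>>CCOC(=O)[C@@H:3](C(C)C)[N:1]=[C:8]=O.[N:4]#[N:6]`, C3 carries a hydrogen, an isopropyl group, an ethyl ester group and the carbonyl carbon C8, and C8 carries a doubly bonded oxygen and the azide nitrogen N1. As drawn, from left to right, this step is a Curtius rearrangement. The left side is a single molecule, an acyl azide, with the chain of N1, N4 and N6 attached at C8. N4 bears a formal positive charge and N6 a formal negative charge. The right side holds two molecules: the isocyanate `CCOC(=O)[C@H:3]([N:1]=[C:8]=O)C(C)C` and dinitrogen `[N:4]#[N:6]`, a neutral molecule of N4 and N6. C3-C8 breaks and C3-N1 forms, as C3 passes from C8 to N1. N1-N4 breaks, and N4 leaves with N6. N1 is bonded to C8 and N4 on the left, and to C3 and C8 on the right. C8-N1 rises to a double bond, which gives C8 double bonds to both N1 and its oxygen. N4-N6 is drawn double on the left and triple on the right.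

By reaction energy is meant the difference between the separate, relaxed molecules of the two sides; the comparison is of electronic energies in the gas phase; only the level of the energy changes: the geometries are those of B3LYP-D3(BJ)/def2-SVP. For this step the calculation gives a reaction energy of -50.0 kcal/mol at B3LYP/def2-SVP and of -47.3 kcal/mol at B3LYP-D3(BJ)/def2-SVP, a shift of +2.7 kcal/mol. Over 224 counted steps of this class, the shift has a median of +3.2 kcal/mol, eight of ten from +2.4 kcal/mol to +3.8 kcal/mol; this step is among those counted and lies inside that span. As to a further step of the class, add 3.2 kcal/mol to its reaction energy at B3LYP/def2-SVP to estimate the one at B3LYP-D3(BJ)/def2-SVP, allowing 0.8 kcal/mol, that span's farthest reach from its median; that margin is on the change of level alone. For this step the rule yields -50.0 kcal/mol plus 3.2 kcal/mol, that is -46.8 kcal/mol; at B3LYP-D3(BJ)/def2-SVP the calculation gives -47.3 kcal/mol, a gap of 0.5 kcal/mol, inside the margin. B3LYP-D3(BJ)/def2-SVP puts this step's reaction energy too high: on the same geometries ωB97M-V/def2-TZVP gives -56.3 kcal/mol.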